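`CC(=O)/[CH:1]=[CH:2]/[CH:5]=[CH2:9].COC(OC)[CH:8]=[O:4]`

Student: When people quote "the barrier" of a reaction, which number do they mean, given that I keep seeing several for one saddle point?

Tutor: Start with the ring of six atoms in which the bonds change, C9, C5, C2, C1, O4 and C8, and read them off the drawn reaction, `CC(=O)/[CH:1]=[CH:2]/[CH:5]=[CH2:9].COC(OC)[CH:8]=[O:4]>>COC(OC)[C@@H:8]1[CH2:9][CH:5]=[CH:2][C@H:1](C(C)=O)[O:4]1`. The step drawn here, read from left to right, is a hetero-Diels-Alder reaction of a diene with a heterodienophile. C1 carries the acetyl group, and C8 carries the dimethoxymethyl group. C9 and C1 are the two ends of the chain of four carbons, while C8 and O4 are the two atoms of the aldehyde group. C9-C8 forms, and C1-O4 forms. C5-C2 rises to a double bond. C9-C5 and C2-C1 each drop to a single bond, and so does C8-O4. The calculation has an endo transition state, with the acetyl carbonyl group s-cis to the reacting C2-C1 double bond.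

Now your question can be put in parts. How high does this saddle point lie? How far does that height move when the method changes and the structures stay put? What does a surrounding continuum do to it? And where does the step end?

Every number needs a stated setting, so here is ours. Unless something else is named, barriers are counted from the separated molecules and given in electronic energy, in the gas phase, at ωB97M-V/def2-TZVP//B3LYP-D3(BJ)/def2-SVP. On that footing, the step has a 22.1 kcal/mol barrier above the separated molecules, in electronic energy at ωB97M-V/def2-TZVP//B3LYP-D3(BJ)/def2-SVP in the gas phase.

Hold the structures still, then, and change only the method. Keeping the structures of the saddle point and of the minima on both sides as B3LYP-D3(BJ)/def2-SVP gave them, the barrier in electronic energy above the separated molecules in the gas phase is 16.8 kcal/mol at B3LYP-D3(BJ)/def2-SVP, 22.6 kcal/mol at M06-2X/def2-TZVP, 23.7 kcal/mol at ωB97X-D/def2-TZVP and 22.1 kcal/mol at ωB97M-V/def2-TZVP. Each of these can also be read as a shift from the level that produced the structures. Going from B3LYP-D3(BJ)/def2-SVP to M06-2X/def2-TZVP//B3LYP-D3(BJ)/def2-SVP, in electronic energy in the gas phase, raises the barrier, counted from the separated molecules, by 5.8 kcal/mol. Likewise, going from B3LYP-D3(BJ)/def2-SVP to ωB97X-D/def2-TZVP//B3LYP-D3(BJ)/def2-SVP, in electronic energy in the gas phase, raises the barrier, counted from the separated molecules, by 6.9 kcal/mol.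

Last come the surroundings, with two solvents, each under two continuum models. The barrier, counted from the separated molecules, rises by 1.7 kcal/mol on the way from the gas phase into a conductor-like polarizable continuum model of acetonitrile, at B3LYP-D3(BJ)/def2-SVP, in electronic energy. With the second model of that solvent, the barrier, counted from the separated molecules, rises by 1.4 kcal/mol on the way from the gas phase into the SMD (solvation model based on density) continuum model of acetonitrile, at B3LYP-D3(BJ)/def2-SVP, in electronic energy. Turning to the other solvent, the barrier, counted from the separated molecules, rises by 1.1 kcal/mol on the way from the gas phase into the SMD (solvation model based on density) continuum model of toluene, at B3LYP-D3(BJ)/def2-SVP, in electronic energy. With its remaining model, the barrier, counted from the separated molecules, moves by 1.0 kcal/mol on the way from the gas phase into a conductor-like polarizable continuum model of toluene, at B3LYP-D3(BJ)/def2-SVP, in electronic energy: the two values count as about the same.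

So where does the step lead, once the ring has closed?

The step has a reaction energy that comes to -21.6 kcal/mol between the minima at the two ends of the path, in electronic energy at B3LYP-D3(BJ)/def2-SVP in the gas phase. It also has a reaction energy that comes to -23.8 kcal/mol between the minima at the two ends of the path, in electronic energy at ωB97M-V/def2-TZVP//B3LYP-D3(BJ)/def2-SVP in the gas phase.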